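Which bonds have to be made and broken in `C[C:7](C)=[CH:6]C1CC1.C[C:10](=[O:1])[O:5][OH:4]>>C[C:7]1(C)[C@@H:6](C2CC2)[O:4]1.C[C:10]([OH:1])=[O:5]`?

As drawn, from left to right, this step is an epoxidation of an alkene by a peracid (the Prilezhaev reaction).

Three bonds are new on the product side: C7-O4, C6-O4 and H4-O1. Two are gone: O4-H4 and O4-O5. Two molecules stand on the left. One is the alkene, with a double bond between C7 and C6; C7 carries two methyl groups, and C6 carries one hydrogen and a cyclopropyl ring. The other is the peracid, here peracetic acid. Its C10 carries a methyl group, a double bond to O1 and a single bond to O5, and O5 is joined to O4, which bears H4. Two molecules stand on the right as well. One product is an epoxide, a three-membered ring of two carbons and one oxygen. O4 passes from O5 to the alkene carbons to make that ring, and C7-C6 drops to a single bond. The other product is acetic acid. H4 passes from O4 to O1, which turns O1 into the hydroxyl oxygen on C10. C10-O1 drops to a single bond, and O5-C10 rises to a double bond.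

By reaction energy is meant the difference between the separate, relaxed molecules of the two sides; the geometries come from B3LYP-D3(BJ)/def2-SVP and stay the same at both levels; the comparison is of electronic energies in the gas phase. This step's reaction energy reads -51.1 kcal/mol at B3LYP-D3(BJ)/def2-SVP and -53.5 kcal/mol at ωB97M-V/def2-TZVP; that is a shift of -2.4 kcal/mol. In this class, with 503 steps counted, the median shift is -2.0 kcal/mol and eight of ten fall between -2.8 kcal/mol and -1.4 kcal/mol; this step, one of those counted, lies inside that span. Given a further step of the class, the class's rule gives its reaction energy at ωB97M-V/def2-TZVP as the one at B3LYP-D3(BJ)/def2-SVP less 2.0 kcal/mol, give or take 0.8 kcal/mol (how far the span above reaches from its median); the margin tells how well the one level can stand in for the other in this class, not how accurate either is. Applied to this step, the rule turns -51.1 kcal/mol into -53.1 kcal/mol (less 2.0 kcal/mol), against -53.5 kcal/mol at ωB97M-V/def2-TZVP; the difference, 0.4 kcal/mol, is inside the margin.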